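The forecaster could see the drawing of this reaction and the bonds that change in it, and it could see no computed number at all. On the page stands `[CH2:7]=[NH+:8][CH2-:4].CCC[CH:6]=[CH2:9]>>CCC[C@H:6]1[CH2:4][NH:8][CH2:7][CH2:9]1`. As drawn, from left to right, this step is a 1,3-dipolar cycloaddition of an azomethine ylide to an alkene. Partner A is `[CH2:7]=[NH+:8][CH2-:4]`, which bears C4, C7 and N8, and partner B is `[CH2:9]=[CH:6]CCC`, which bears C6 and C9. In partner A, the carbons C7 and C4 sit on either side of N8. In partner B, C9 is the free methylene end of the alkene and C6 carries the propyl chain. C7-C9 and C4-C6 are the two new bonds, and C7-N8 and C9-C6 each drop to a single bond. The product ring holds five atoms, four of them carbon and one of them nitrogen.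

The forecaster reasoned that a ylide carrying hydrogens alone would be a high-lying, soft dipole. It expected such a dipole to pair well with an unactivated alkene. The forecaster reasoned that the propyl group would make C6 the harder end to reach. It expected C7-C9 to be the shorter forming bond and C4-C6 to be the longer one. The forecaster argued that trading a weak pi bond and a charge-separated ylide for two strong sigma bonds would release a great deal of energy. It concluded that the transition state should come early with both forming bonds still long. The forecaster reasoned that an unstabilised ylide would need small distortion to reach the alkene and that the alkyl group would add some cost to the barrier.

Start with the two new bonds in the optimised saddle point. At the methylene end, the structure has C7-C9 measuring 2.48 Å at the transition state. The forecast of 2.20 Å for C7-C9 is 0.28 Å shorter than the calculated value. On the propyl side, the structure has C4-C6 measuring 2.50 Å. For this second bond, the forecast of 2.35 Å for C4-C6 is 0.15 Å shorter than the calculated value and counts as a hit. In the finished ring, the calculation has C7-C9 measuring 1.56 Å at the product end of the path and C4-C6 measuring 1.54 Å.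

How far have the bonds come at the top of the path? To answer in numbers, by bond order is meant the Wiberg bond order in the IAO basis, by charge the IAO charge, at B3LYP-D3(BJ)/def2-SVP. The new bonds appear as C7-C9 with a bond order of 0.25 at the transition state and C4-C6 with a bond order of 0.24. The bonds inside the two partners appear as C7-N8 with a bond order of 1.35, C9-C6 with a bond order of 1.69 and N8-C4 with a bond order of 1.34. C7-C9 stands at 22% of its change in bond order, and C4-C6 stands at 21% of its change in bond order. The calculation also reports a synchronicity of 0.98 at the transition state. The path has a single stage. The two forming bonds have made 22% of their change in bond order on average at the transition state. On the look of the transition state, the blind forecast that the transition state would be early holds: the transition state is early.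

Next comes the question of which way electrons move between the partners. The gap from the HOMO of partner A to the LUMO of partner B at B3LYP-D3(BJ)/def2-SVP, 4.7 eV, is smaller than the gap from the HOMO of partner B to the LUMO of partner A at B3LYP-D3(BJ)/def2-SVP, 7.1 eV. The charge count reads the same way round: partner A has given up 0.11 e of charge at the transition state, and partner B has taken up 0.11 e of charge at the transition state. On the two carbons of partner A, the path begins with -0.36 e on C7 at the reactant end of the path and -0.37 e on C4. At the transition state, those carbons carry -0.29 e on C7 at the transition state and -0.30 e on C4. On the two alkene carbons, the path begins with -0.30 e on C9 at the reactant end of the path and -0.12 e on C6. At the transition state, those carbons carry -0.32 e on C9 at the transition state and -0.15 e on C6.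

That leaves the cost of the step, which a chemist planning this reaction looks at hardest. For the energies from here on, unless the sentence names something else, read every energy as electronic energy at ωB97M-V/def2-TZVP on geometries from B3LYP-D3(BJ)/def2-SVP in the gas phase and every barrier as measured from the separated molecules. The first item on the bill is 5.6 kcal/mol of electronic energy to distort partner A into its transition-state shape at B3LYP-D3(BJ)/def2-SVP in the gas phase. The second item is 4.0 kcal/mol of electronic energy to distort partner B into its transition-state shape at B3LYP-D3(BJ)/def2-SVP in the gas phase. Set against these stands an electronic interaction energy of -10.7 kcal/mol between the two distorted partners at the transition state at B3LYP-D3(BJ)/def2-SVP in the gas phase. The whole step ends with a reaction energy of -72.4 kcal/mol at ωB97M-V/def2-TZVP//B3LYP-D3(BJ)/def2-SVP in the gas phase, in electronic energy, between the separate, relaxed molecules of the two sides. For the climb itself, the calculation has a 3.7 kcal/mol barrier at ωB97M-V/def2-TZVP//B3LYP-D3(BJ)/def2-SVP in the gas phase, in electronic energy, above the complex of the two partners. The second figure for the climb is a 1.0 kcal/mol barrier at ωB97M-V/def2-TZVP//B3LYP-D3(BJ)/def2-SVP in the gas phase, in electronic energy, above the separated molecules. The blind forecast of 8.5 kcal/mol for the barrier in electronic energy above the separated molecules at ωB97M-V/def2-TZVP//B3LYP-D3(BJ)/def2-SVP in the gas phase lies 7.5 kcal/mol over the calculated value.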